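`[CH:3]#[N+:4][O-:1].CC[C:9](C(C)(C)C)=[S:6]`

Ring of atoms where the bonds change: C3, N4, O1, C9 and S6, five in all, with the step as drawn being `[CH:3]#[N+:4][O-:1].CC[C:9](C(C)(C)C)=[S:6]>>CC[C@:9]1(C(C)(C)C)[O:1][N:4]=[CH:3][S:6]1`. The step drawn here, read from left to right, is a 1,3-dipolar cycloaddition of a nitrile oxide to a thiocarbonyl group. One molecule, `[CH:3]#[N+:4][O-:1]`, is a nitrile oxide: a hydrogen on C3, a triple bond from C3 to N4, a formal plus charge on N4 and a formal minus charge on O1. The other, `CC[C:9](C(C)(C)C)=[S:6]`, carries the thiocarbonyl group as a double bond between C9 and S6, and C9 bears an ethyl group and a tert-butyl group. On the product side there is one neutral molecule, `CC[C@:9]1(C(C)(C)C)[O:1][N:4]=[CH:3][S:6]1`, a five-membered ring. Two bonds are new, both joining the former partners: C3-S6 forms at the sulfur end of the thiocarbonyl group, and O1-C9 forms at its carbon end. Read it as carbon of the nitrile oxide to sulfur, oxygen of the nitrile oxide to carbon, and not the other way round. S6-C9 drops to a single bond. C3-N4 is drawn triple in the nitrile oxide and double in the ring. The formal charges on N4 and O1 are gone on the product side. C9 now carries four different substituents, and the product is drawn as one of its two mirror forms. Everything here is at B3LYP-D3(BJ)/def2-SVP in the gas phase, the geometries and harmonic frequencies too; in this class two molecules become one; the two reaction energies told here are taken between the separate, relaxed molecules of the two sides, as the product side's energy less the reactant side's. This step's reaction energy: -42.5 kcal/mol in electronic energy, -38.5 kcal/mol with zero-point energy; the correction is +4.0 kcal/mol. Zero-point energy is what vibrations hold even at absolute zero; two molecules end as one, so free motion has turned into further vibrations, and the product side holds more zero-point energy. Leaving the class aside and counting all 22,029 computed steps in which two molecules become one, none larger than 28 non-hydrogen atoms, the median of the corrections is +4.5 kcal/mol and four in five fall between +3.4 kcal/mol and +5.6 kcal/mol; for a similar step of a class not counted here: add 4.5 kcal/mol to its electronic reaction energy; margin 1.1 kcal/mol. That count is mostly of cycloadditions, though, and a whole class of any kind can lie outside its margin. In this class by itself 71 steps are counted: a median correction of +3.1 kcal/mol, with four in five from +2.5 kcal/mol to +4.1 kcal/mol; the step told here stands inside that range. For a further step of the class: add 3.1 kcal/mol to its electronic reaction energy to obtain the one with zero-point energy; margin 1.0 kcal/mol, as far as that range reaches from the median; a margin here is on the correction alone, not on the reaction energy's own accuracy. For this step the count of molecules alone leads to -38.0 kcal/mol, the calculation to -38.5 kcal/mol: a gap of 0.5 kcal/mol, inside the count's margin of 1.1 kcal/mol. The class's rule yields -42.5 kcal/mol plus 3.1 kcal/mol, that is -39.4 kcal/mol, and leaves 0.9 kcal/mol to the computed -38.5 kcal/mol: inside the class's margin of 1.0 kcal/mol; here the coarser rule comes nearer.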